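In `CC[CH:9]=[C:5]=O.CC(C)C=[C:4]=[O:3]>>CC[C@@H:9]1[C:5](=O)[O:3]/[C:4]1=C/C(C)C`, an ethyl group sits on C9, and an isopropyl group sits on the unlabelled carbon next to C4.

The step drawn here, read from left to right, is a [2+2] cycloaddition of two ketenes to a 4-alkylidene beta-lactone (the diketene type).

What stands on each side? The left side holds two ketenes. C9 and C5 are the two carbons of the ketene unit in `CC[CH:9]=[C:5]=O`, with C5 as the central one; C4 and O3 are the central carbon and the oxygen of the ketene unit in `CC(C)C=[C:4]=[O:3]`. The right side holds one molecule, `CC[C@@H:9]1[C:5](=O)[O:3]/[C:4]1=C/C(C)C`, with a ring of four atoms: C9, C5, O3 and C4.

Which bonds are new, and which are gone? Two bonds form. C9-C4 links the carbon bearing the ethyl group to the central carbon of the partner ketene, and C5-O3 links the central carbon of the ketene with the ethyl group to the oxygen of the ketene with the isopropyl group. None of the drawn bonds breaks outright: C9-C5 drops to a single bond, and C4-O3 drops to a single bond.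

What else does the product side show at these atoms? C9 is drawn as a stereocentre with a defined configuration and carries a hydrogen. C5 is a carbonyl carbon, its oxygen outside the ring. C4 bears a carbon-carbon double bond outside the ring, drawn with the isopropyl group trans to O3.

Energies, geometries and harmonic frequencies alike come from B3LYP-D3(BJ)/def2-SVP, gas phase; in this class two molecules become one; the two reaction energies told here are taken between the separate, relaxed molecules of the two sides, as the product side's energy less the reactant side's; each species counts as an ideal gas at 1 atm, 298.15 K. For this step the calculation gives a reaction energy of -32.1 kcal/mol in electronic energy and of -14.2 kcal/mol in free energy: its correction is +17.9 kcal/mol. +14.6 kcal/mol is the entropy term by itself: two freely moving molecules have become one, which trades translation and rotation for vibration; the rest of the correction, +3.3 kcal/mol, is zero-point energy and thermal enthalpy. Over 22,021 computed steps of every class in which two molecules become one (up to 28 non-hydrogen atoms), the median correction is +18.1 kcal/mol, four in five from +16.1 kcal/mol to +19.7 kcal/mol; for a similar step of a class not counted here: add 18.1 kcal/mol to its electronic reaction energy; margin 2.0 kcal/mol. That margin comes from the classes counted, most of them cycloadditions, and does not hold for every class: many steps that join two molecules add only about 15 kcal/mol. Narrowed to this class (134 counted steps) the median correction is +17.4 kcal/mol and four in five fall between +16.9 kcal/mol and +18.1 kcal/mol; this step lies inside that range. To estimate the reaction energy in free energy of a further step of this class, add 17.4 kcal/mol to its electronic reaction energy and allow 0.7 kcal/mol (how far that range reaches from its median); it is the correction's spread that the margin measures: how accurate the reaction energy is at this level is another matter. Here the rule by the count of molecules yields -14.0 kcal/mol and the calculation -14.2 kcal/mol: a gap of 0.2 kcal/mol, inside that rule's margin of 2.0 kcal/mol. With the class's median instead, -32.1 kcal/mol plus 17.4 kcal/mol makes -14.7 kcal/mol, 0.5 kcal/mol away from the computed -14.2 kcal/mol, inside the class's margin of 0.7 kcal/mol; here the coarser rule comes nearer.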